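Notes on `C[Si](C)(C)[C:8]([C:1](C)=[O:6])=[C:7](C)[CH3:3]>>C[Si](C)(C)/[C:8](=[C:1](\C)[OH:6])[C:7](C)=[CH2:3]`, beginning with what sits at the reacting atoms as drawn: C8 carries a trimethylsilyl group and the acetyl carbon C1, and it is double-bonded to C7; C7 carries two methyl groups, and C3 is the carbon of one of them; C1 carries a methyl group and is double-bonded to O6.

The step drawn here, read from left to right, is a [1,5] sigmatropic shift of hydrogen from a methyl group, cis to the carbonyl group, to the oxygen of an enone or enal, giving a dienol.

The reactant `C[C:1](=[O:6])[C:8](=[C:7](C)[CH3:3])[Si](C)(C)C` is an enone with five heavy atoms in its reacting chain, O6, C1, C8, C7 and C3, and its two double bonds are C1-O6 and C7-C8. O6 bears no hydrogen here, and C3 bears three, H3 among them. H3 changes partner in this step: the H3-C3 bond breaks and the H3-O6 bond forms. Along the chain, C3-C7 rises to a double bond, C7-C8 drops to a single bond, C8-C1 rises to a double bond and C1-O6 drops to a single bond. The product `[CH2:3]=[C:7](C)/[C:8](=[C:1](/C)[OH:6])[Si](C)(C)C` is a dienol: O6 now bears the former H3 as a hydroxyl group on C1, and C3 is a methylene end with two hydrogens.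

One level throughout, B3LYP-D3(BJ)/def2-SVP, geometries and harmonic frequencies included; 298.15 K, an ideal gas at 1 atm; in this class one molecule passes through the saddle point; each barrier is taken from the reactant at its lowest located minimum. Three terms lead from the electronic barrier to the free energy of activation: zero-point energy, thermal enthalpy, and minus the temperature times the entropy, each as a change. The correction of -1.0 kcal/mol carries this step's electronic barrier, 26.5 kcal/mol, to the barrier in free energy, 25.5 kcal/mol. Four in five corrections among 225 counted steps of this class fall between -2.0 kcal/mol and -1.2 kcal/mol; the median is -1.6 kcal/mol; the step told here lies over that range. With 1.6 kcal/mol taken off, the electronic barrier met the barrier in free energy within 0.4 kcal/mol in at least four of five counted steps; the same serves for a further step of the class. The rule's answer for this step is 24.9 kcal/mol, the calculated barrier 25.5 kcal/mol; they part by 0.6 kcal/mol: outside the margin.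

How often such an estimate holds was counted on some computed cases of the class; for further cases it may hold less often.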